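In the azide `C=C[N:3]=[N+:2]=[N-:4]`, N3 carries a vinyl group, N2 stands in the middle of the nitrogen chain, and N4 is the bare terminal nitrogen. In the alkene `C[C:7](C)=[CH:5]C1CCC1`, C7 carries two methyl groups and C5 carries a cyclobutyl group and one hydrogen, so the two ends of the double bond are distinct. The azide can add across C7-C5 in two orientations, and the bonds that form define each path. On the path called methyl-bearing carbon at substituted nitrogen, `C=C[N:3]=[N+:2]=[N-:4].C[C:7](C)=[CH:5]C1CCC1>>C=C[N:3]1[N:2]=[N:4][C@@H:5](C2CCC2)[C:7]1(C)C`, N3-C7 and N4-C5 form. On the path called methyl-bearing carbon at terminal nitrogen, `C=C[N:3]=[N+:2]=[N-:4].C[C:7](C)=[CH:5]C1CCC1>>C=C[N:3]1[N:2]=[N:4][C:7](C)(C)[C@@H:5]1C1CCC1`, N3-C5 and N4-C7 form. In both, C7-C5 and N2-N3 each drop to a single bond. Both paths start from the same pair of separated molecules.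

The forecaster reasoned that the alkene would be electron-rich relative to the azide. It reasoned that the filled alkene orbital should meet the empty azide orbital. The two methyl groups were expected to push electron density toward C5, and that carbon should carry the largest filled-orbital lobe. The empty azide orbital should be concentrated on N4. Matching large lobe to large lobe would pair C5 with N4 and would leave C7 to close onto N3. The forecaster argued that positive character at C7 would find support in the two methyl groups. The forecaster judged that any penalty from bringing C7 to N3 would count for less than this orbital match. The forecaster expected that the methyl-bearing carbon at substituted nitrogen path would have the lower barrier.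

What follows is electronic energy at ωB97M-V/def2-TZVP on geometries from B3LYP-D3(BJ)/def2-SVP in the gas phase, with each barrier counted from the separated molecules, wherever nothing else is named. For the two barriers, the blind forecast that the methyl-bearing carbon at substituted nitrogen path would have the lower barrier does not hold: the barrier in electronic energy above the separated molecules at ωB97M-V/def2-TZVP//B3LYP-D3(BJ)/def2-SVP in the gas phase on the methyl-bearing carbon at substituted nitrogen path, 20.0 kcal/mol, and that on the methyl-bearing carbon at terminal nitrogen path, 20.1 kcal/mol, are about the same.

By bond order is meant the Wiberg bond order in the IAO basis, by charge the IAO charge, at B3LYP-D3(BJ)/def2-SVP. At each transition state the reacting atoms form a ring of five atoms. Of the two new bonds in that ring, N3-C7 at the transition state of the methyl-bearing carbon at substituted nitrogen path, 2.23 Å, is longer than N4-C5, 2.12 Å. On the rival route, N3-C5 at the transition state of the methyl-bearing carbon at terminal nitrogen path, 2.22 Å, is longer than N4-C7, 2.11 Å. The transition state is early in both paths.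

Set side by side, the barrier in electronic energy above the separated molecules at ωB97M-V/def2-TZVP//B3LYP-D3(BJ)/def2-SVP in the gas phase of the methyl-bearing carbon at terminal nitrogen path and that of the methyl-bearing carbon at substituted nitrogen path lie 0.1 kcal/mol apart, which counts as about the same. The methyl-bearing carbon at substituted nitrogen path and the methyl-bearing carbon at terminal nitrogen path lie too close to name a winner.

Two places at the saddle points deserve attention: the nitrogen ends and the alkene carbons. The two paths are about the same in the charge on N3 and the charge on N4, all at the transition state. The alkene carbons carry 0.09 e on C7 at the transition state of the methyl-bearing carbon at substituted nitrogen path and -0.14 e on C5. The corresponding pair is 0.03 e on C7 at the transition state of the methyl-bearing carbon at terminal nitrogen path and -0.08 e on C5.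

The products `C=CN1N=N[C@@H](C2CCC2)C1(C)C` and `C=CN1N=NC(C)(C)[C@@H]1C1CCC1` each contain a ring of five atoms, and for them the reaction energy in electronic energy between the separate, relaxed molecules of the two sides at ωB97M-V/def2-TZVP//B3LYP-D3(BJ)/def2-SVP in the gas phase on the methyl-bearing carbon at substituted nitrogen path, -32.6 kcal/mol, and that on the methyl-bearing carbon at terminal nitrogen path, -32.7 kcal/mol, are about the same. One comparison of barriers remains: the barrier in electronic energy above the separated molecules at B3LYP-D3(BJ)/def2-SVP in the gas phase on the methyl-bearing carbon at substituted nitrogen path, 13.0 kcal/mol, and that on the methyl-bearing carbon at terminal nitrogen path, 13.2 kcal/mol, are about the same.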